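We begin with what the drawing gives us. On the board stands `CO[C:1]1=[C:4](OC)[C@H:6](OC(F)(F)F)[C:7]1=O`. The ring in this molecule has four atoms. Going round it we meet C1, C4, C6 and C7. C1 and C4 are joined by the ring double bond, and each of them carries a methoxy group. C6 carries one hydrogen and the trifluoromethoxy group. C7 is the carbonyl carbon, bonded to C1 and to C6.

Now we ask which bonds must change, and we write the whole step out as `CO[C:1]1=[C:4](OC)[C@H:6](OC(F)(F)F)[C:7]1=O>>CO[C:1](/[C:4](OC)=[CH:6]\OC(F)(F)F)=[C:7]=O`. C7-C6 breaks and the ring opens. C7-C1 rises to a double bond, C4-C6 rises to a double bond, and C1-C4 drops to a single bond. The two paths share these bond changes. They part at the new double bond C4-C6, which carries the trifluoromethoxy group on C6 and the methoxy group on C4. The E-alkene path arrives at `COC(=C=O)/C(=C\OC(F)(F)F)OC`. The Z-alkene path arrives at `COC(=C=O)/C(=C/OC(F)(F)F)OC`.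

From the structures alone, what would we say about this fork? The forecaster reasoned that both paths would be the same electrocyclic ring opening. It thought that the trifluoromethoxy group would turn inward on the E-alkene path and outward on the Z-alkene path. It argued that a lone pair on the oxygen would push the group outward. It reasoned that inward rotation would force the filled orbital of the group into the developing orbital of the breaking bond. It thought that outward rotation would let that same orbital stabilize the transition structure. The trifluoromethyl end was expected to make the oxygen a weaker donor than in a plain methoxy group, but the forecaster judged that the preference would keep its direction. Inward rotation should also bring the group close to C1. The forecaster expected that the Z-alkene path would have the lower barrier. It also guessed a size for the gap between the two barriers.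

What follows is electronic energy at ωB97M-V/def2-TZVP on geometries from B3LYP-D3(BJ)/def2-SVP in the gas phase wherever nothing else is named, with each barrier counted from the minimum at the reactant end of the path. On the two barriers: the blind forecast that the Z-alkene path would have the lower barrier holds: the barrier in electronic energy above the minimum at the reactant end of the path at ωB97M-V/def2-TZVP//B3LYP-D3(BJ)/def2-SVP in the gas phase on the Z-alkene path, 31.4 kcal/mol, is lower than that on the E-alkene path, 37.9 kcal/mol. The blind forecast of 6.0 kcal/mol for the gap by which the Z-alkene path would lie below the other, both barriers taken in electronic energy above the minimum at the reactant end of the path at ωB97M-V/def2-TZVP//B3LYP-D3(BJ)/def2-SVP in the gas phase, came out 0.5 kcal/mol too small, which counts as a hit.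

Now we walk each path up to its transition state, and we watch the breaking bond. The bond orders are of Wiberg's kind, in the IAO basis and the charges are IAO charges, at B3LYP-D3(BJ)/def2-SVP. Starting with that bond, C7-C6 has covered 70% of the way to its product bond order at the E-alkene transition state. Turning to the other path, C7-C6 has covered 70% of the way to its product bond order at the Z-alkene transition state. And where do the saddle points stand along the way? The transition state is late in both paths.

Next we set the two barriers against each other. In the calculation, the barrier in electronic energy above the minimum at the reactant end of the path at ωB97M-V/def2-TZVP//B3LYP-D3(BJ)/def2-SVP in the gas phase of the Z-alkene path lies 6.5 kcal/mol below that of the E-alkene path. The Z-alkene path is favoured over the E-alkene path, of the paths computed.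

What sets the two transition states apart? We look at the charges, one atom at a time. At the carbon of the breaking bond that keeps its oxygen, the charge on C7 at the Z-alkene transition state, 0.33 e, is more negative than that at the E-alkene transition state, 0.37 e. At the carbon that carries the trifluoromethoxy group, the charge on C6 at the Z-alkene transition state, -0.06 e, is more positive than that at the E-alkene transition state, -0.09 e. We also compare the far ends of the two paths: the reaction energy in electronic energy between the minima at the two ends of the path at ωB97M-V/def2-TZVP//B3LYP-D3(BJ)/def2-SVP in the gas phase on the E-alkene path, 22.4 kcal/mol, and that on the Z-alkene path, 22.9 kcal/mol, are about the same.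

One more look at the barriers, now from the method that supplied the geometries. The E-alkene path has a barrier on the E-alkene path of 34.4 kcal/mol in electronic energy above the minimum at the reactant end of the path at B3LYP-D3(BJ)/def2-SVP in the gas phase. The Z-alkene path has a barrier on the Z-alkene path of 27.1 kcal/mol in electronic energy above the minimum at the reactant end of the path at B3LYP-D3(BJ)/def2-SVP in the gas phase.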